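Two bonds have to be made in `CC(=O)[CH:6]=[N+:2]=[N-:1].C[C:4](C)=[CH2:5]>>CC(=O)[C@@H:6]1[N:2]=[N:1][C:4](C)(C)[CH2:5]1`: C6-C5 forms between the diazo carbon and the methylene end of the alkene, and N1-C4 forms between the terminal nitrogen of the diazo unit and the alkene carbon that bears the two methyl groups. No bond breaks outright as drawn. C6-N2 drops to a single bond, and C5-C4 drops to a single bond. N2-N1 is drawn as a double bond on both sides of the reaction. The reactants are diazoacetone `CC(=O)C=[N+]=[N-]`, labelled `CC(=O)[CH:6]=[N+:2]=[N-:1]`, and isobutene `C=C(C)C`, labelled `C[C:4](C)=[CH2:5]`. In diazoacetone, C6 carries one hydrogen and the acetyl group and is bonded to N2, which is in turn bonded to N1; N2 bears a formal positive charge and N1 a formal negative charge. In isobutene, C4 bears two methyl groups and is double-bonded to C5, which carries two hydrogens and no other group. At the transition state the atoms C6, N2, N1, C4 and C5 form a ring of five atoms, and the acetyl carbonyl group there is s-trans to the C6-N2 bond. The product is `CC(=O)[C@H]1CC(C)(C)N=N1`, labelled `CC(=O)[C@@H:6]1[N:2]=[N:1][C:4](C)(C)[CH2:5]1`. It is a neutral ring of five atoms, three of them carbon and two nitrogen. Going round the ring from C6, one meets N2, N1, C4 and C5, and then C6 again. The acetyl group ends up on C6, which keeps its hydrogen and is a stereocentre. Both methyl groups end up on C4, which is bonded to N1 and C5 and carries no hydrogen. C5 is the ring methylene, lying between C4 and C6. N1 and N2 carry no substituents.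

55 reactions that we have computed ourselves make up a card of this reaction's class: each, as drawn, a 1,3-dipolar cycloaddition of a diazo compound to an alkene, each with a path that joins its two ends; all of them are computed here along the path that bonds the substituted carbon of the alkene to the nitrogen end of the dipole, pair a diazo compound with a 1,1-disubstituted alkene, and vary in the group on the diazo carbon and in the second group on the carbon that bears a methyl group. A barrier counts from the separated molecules; all energies are electronic, at ωB97M-V/def2-TZVP//B3LYP-D3(BJ)/def2-SVP in the gas phase. The card's median barrier is 16.9 kcal/mol, and eight of ten of its barriers lie between 11.4 kcal/mol and 22.4 kcal/mol. How far such an estimate carries, the members show: left out in turn and given the median of the others, they are missed by 3.8 kcal/mol on the mean; for 31% of them the estimate lies within two kcal/mol. For this reaction the estimate, the median of the other members, is 16.7 kcal/mol. The calculation gives a barrier of 20.2 kcal/mol. That lies inside the span of the card's middle eight tenths. At 3.5 kcal/mol too low, the estimate's miss is about as large as the card's mean error of 3.8 kcal/mol. At the saddle point, for C6-C5 eight of ten of the card's reactions have 2.11 Å to 2.24 Å, the card estimates 2.19 Å, and the calculation gives 2.23 Å; for N1-C4 eight of ten of the card's reactions have 2.21 Å to 2.47 Å, the card estimates 2.33 Å, and the calculation gives 2.21 Å. The saddle point is early, judged by how far the bond changes have come.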